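Question: how does the open chain `C=[C:4]=[N:1]/[N:5]=[N:9]/C` close to the ring compound `C=[C:4]1[N:1]=[N:5][N:9]1C`, where does the transition state lie on the way, and how high is the barrier?

Start with the groups around the reacting atoms. C4 is the middle carbon of a cumulated unit: on one side it carries a terminal methylene end by a double bond, on the other it is doubly bonded to N1. N1 is singly bonded to N5, and N5 is doubly bonded to N9, which carries a methyl group. The reacting chain therefore runs C4, N1, N5, N9. In the product the methylene end is still doubly bonded to C4, now outside a ring of four atoms as drawn. N9-C4 forms. N1-C4 drops to a single bond, N5-N1 rises to a double bond, and N5-N9 drops to a single bond.

From the structures alone, the forecaster reasoned that this is a ring closure of a four-atom pi chain with a conrotatory twist. It reasoned that the methyl group on N9 would have to swing round while C4 rehybridises. The forecaster thought that a small ring with three adjacent nitrogen atoms should be costly to make, and that their lone pairs would repel one another. It reasoned that the delocalisation of the open chain would be given up as well. The forecaster concluded that the barrier should be high and that the transition state should be late, with the ring almost closed. The forecaster pictured a single motion through one saddle point, since it thought that any polar or open-shell pause would lie above the direct route.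

Now along the path, from the reactant end. First the conventions: what follows is electronic energy at B3LYP-D3(BJ)/def2-SVP in the gas phase wherever nothing else is named, with each barrier counted from the minimum at the reactant end of the path; bond orders are Wiberg bond orders in the IAO basis and charges are IAO charges. The thing to watch is the distance between the methyl-bearing nitrogen and the cumulene carbon. On the climb, 26% into the stretch of the path in which the bonds change, the electronic energy at B3LYP-D3(BJ)/def2-SVP in the gas phase stands at 21.5 kcal/mol above the minimum at the reactant end of the path; N9-C4 is 2.12 Å long (bond order 0.21). Where is the top? The transition state lies at 49% of the stretch of the path in which the bonds change. On its position: the blind forecast that the transition state would be late does not hold: judged by how far the bond changes have come, the transition state is central. The climb to that point comes out as a 27.6 kcal/mol barrier in electronic energy above the minimum at the reactant end of the path at B3LYP-D3(BJ)/def2-SVP in the gas phase. A single-point energy on the same geometries yields a 27.9 kcal/mol barrier in electronic energy above the minimum at the reactant end of the path at ωB97M-V/def2-TZVP//B3LYP-D3(BJ)/def2-SVP in the gas phase. As for the height, the blind forecast of 37.0 kcal/mol for the barrier in electronic energy above the minimum at the reactant end of the path at B3LYP-D3(BJ)/def2-SVP in the gas phase came out 9.4 kcal/mol too high.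

Beyond the top, look again at the new ring bond, now near the product end. There, 99% into the stretch of the path in which the bonds change, the electronic energy at B3LYP-D3(BJ)/def2-SVP in the gas phase stands at 7.8 kcal/mol above the minimum at the reactant end of the path; N9-C4 is 1.51 Å long (bond order 0.98). The blind forecast that the path would run in one stage holds: the path has a single stage.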